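A: Start from the drawing, `CS[C:1]([S:8][CH2:3][CH:5]=[CH2:6])=[CH2:9]`. C1 carries two sulfur atoms: one belongs to a methylthio group, the other is S8. C1 is also double-bonded to the terminal methylene C9. S8 holds an allyl group, C3 to C5 to C6, with the double bond between C5 and C6.

B: So C9 and C6 are the two open ends of a chain of six atoms. What do you propose?

A: A shift of the allyl group from sulfur to carbon. C9-C6 forms and S8-C3 breaks. C1-S8 rises to a double bond, C9-C1 drops to a single bond. In the allyl part, C3-C5 rises to a double bond and C5-C6 drops to a single bond. The product is `CS[C:1](=[S:8])[CH2:9][CH2:6][CH:5]=[CH2:3]`, a thiocarbonyl group at C1 with the methylthio group untouched.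

B: And the shape at the saddle point?

A: The reacting atoms form a ring of six atoms there, and the optimised structure is a boat.

B: Where were the geometries found, and how are energies counted?

A: For what comes next, energies are given in electronic energy at B3LYP-D3(BJ)/def2-SVP in the gas phase, unless something else is named, and a barrier is counted from the reactant at its lowest located minimum.

B: How high is the barrier at the geometry's own level?

A: The search at that level ends with a barrier of 19.9 kcal/mol in electronic energy above the reactant at its lowest located minimum at B3LYP-D3(BJ)/def2-SVP in the gas phase.

B: And the energy of the step as a whole?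

A: Between the two sides stands a reaction energy in electronic energy between the separate, relaxed molecules of the two sides at B3LYP-D3(BJ)/def2-SVP in the gas phase that comes to -15.5 kcal/mol.

B: Now single points on those same optimised structures. What comes out without the dispersion term in the name?

A: That single point yields a barrier of 21.9 kcal/mol in electronic energy above the reactant at its lowest located minimum at B3LYP/def2-SVP//B3LYP-D3(BJ)/def2-SVP in the gas phase. As a shift, set against B3LYP-D3(BJ)/def2-SVP, B3LYP/def2-SVP//B3LYP-D3(BJ)/def2-SVP raises the barrier, counted from the reactant at its lowest located minimum, by 2.0 kcal/mol, both in electronic energy in the gas phase. For the whole step it has a reaction energy in electronic energy between the separate, relaxed molecules of the two sides at B3LYP/def2-SVP//B3LYP-D3(BJ)/def2-SVP in the gas phase that comes to -15.9 kcal/mol.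

B: And the remaining level?

A: There the step shows a barrier of 25.0 kcal/mol in electronic energy above the reactant at its lowest located minimum at M06-2X/6-311+G(d,p)//B3LYP-D3(BJ)/def2-SVP in the gas phase, along with a reaction energy in electronic energy between the separate, relaxed molecules of the two sides at M06-2X/6-311+G(d,p)//B3LYP-D3(BJ)/def2-SVP in the gas phase that comes to -13.2 kcal/mol.

B: How does that barrier stand against the geometry's own level?

A: Here, set against B3LYP-D3(BJ)/def2-SVP, M06-2X/6-311+G(d,p)//B3LYP-D3(BJ)/def2-SVP raises the barrier, counted from the reactant at its lowest located minimum, by 5.2 kcal/mol, both in electronic energy in the gas phase.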